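What happens to the bonds in `CC(C)C/[CH:8]=[CH:3]/[CH2:7][B:9](C)C>>CC(C)C[C@@H:8]([B:9](C)C)[CH:3]=[CH2:7]`, and how high is the barrier of this step?

The bond B9-C8 has to be made and the bond B9-C7 has to be broken. The step drawn here, read from left to right, is a 1,3-borotropic shift of an allylboron compound.

The reactant `C[B:9](C)[CH2:7]/[CH:3]=[CH:8]/CC(C)C` is an open-chain borane with no ring and no formal charge. Its boron atom B9 has three bonds, all of them to carbon: two go to methyl groups and the third goes to the methylene carbon C7. C7 bears two hydrogens and is joined by a single bond to C3. C3 bears one hydrogen and carries a double bond to C8. C8 bears one hydrogen and an isobutyl group, and the double bond is drawn trans, with C7 and the isobutyl group on opposite sides. The three carbons C7, C3 and C8 make up the allyl unit, and B9 stands at its C7 end. The isobutyl group and the two methyl groups on boron carry no labels, and their bonds stand unchanged in the drawing on both sides.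

Boron passes from one end of the allyl unit to the other. B9-C7 breaks and B9-C8 forms in the same step. C7-C3 rises to a double bond, and C3-C8 drops to a single bond. No hydrogen changes its carbon, and no atom enters or leaves, so reactant and product are isomers.

The product `[CH2:7]=[CH:3][C@@H:8](CC(C)C)[B:9](C)C` has a new terminal double bond, with C7 as a methylene end and C3 bearing one hydrogen, and C8 now bears B9, one hydrogen, the isobutyl group and C3; these four different substituents make C8 a stereocentre, drawn in one configuration.

Electronic energies in the gas phase, barriers from the reactant at its lowest located minimum; both levels on geometries from B3LYP-D3(BJ)/def2-SVP. This step's barrier is 11.3 kcal/mol at M06-2X/def2-TZVP and 12.9 kcal/mol at ωB97M-V/def2-TZVP: it moves by +1.6 kcal/mol. Among the 131 steps of its class computed alike the median move is +1.5 kcal/mol; between +1.2 kcal/mol and +1.8 kcal/mol lie eight of ten: this step lies inside that span. Add the class's median to a barrier at M06-2X/def2-TZVP: in eight of ten or more of these steps the sum lay within 0.3 kcal/mol of the barrier at ωB97M-V/def2-TZVP; on a next step of the class allow for as much. For this step too the sum came within the allowance: 12.8 kcal/mol, 0.1 kcal/mol from its barrier at ωB97M-V/def2-TZVP; with nothing added the two barriers lie 1.6 kcal/mol apart; this step is one of the 131 steps counted.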